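`C[Si](C)(C)[N:4]=[N+:2]=[N-:7].c1coc(C[C:5]#[CH:6])n1>>C[Si](C)(C)[n:4]1[n:2][n:7][cH:6][c:5]1Cc1ncco1`

`C[Si](C)(C)[N:4]=[N+:2]=[N-:7].COCC[C:5]#[CH:6]>>COCC[c:5]1[n:4]([Si](C)(C)C)[n:2][n:7][cH:6]1`

The pair shown is made of two reactions of a single class: each time, from left to right as drawn, a 1,3-dipolar cycloaddition of an azide to an alkyne.

The two structures differ in one group: an oxazol-2-yl group in the oxazol-2-yl member, a methoxymethyl group in the methoxymethyl member. On the left-hand side of each reaction stand two molecules. One is the azide, with a trimethylsilyl group on N4 and the chain N4, N2, N7. The other is a terminal alkyne, with the triple bond C5-C6, a hydrogen on C6 and a methylene on C5. On the right-hand side of each reaction stands one molecule, a triazole whose five-membered ring runs through N4, N2, N7, C6 and C5. For both members the right-hand side has two bonds that the left-hand side lacks: N4-C5 and N7-C6. No bond between the labelled atoms is gone, but N4-N2, N2-N7 and C5-C6 are drawn as ring bonds on the right-hand side. The formal charges of the azide, plus on N2 and minus on N7, are absent from the product. The changed group is bonded to the methylene on both sides of each reaction. It therefore sits on no atom whose bonds change and on no neighbour of C5 other than that methylene, which is the one atom between the group and C5.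

For both members the reaction energy is taken between the separate, relaxed molecules of the two sides, right-hand side less left-hand side; lower means more negative or less positive, and a lower member is named only where the two differ by more than 1.0 kcal/mol; the four reaction energies are electronic energies, computed for the gas phase; structures are not part of the comparison: reactants and products are those optimised at B3LYP-D3(BJ)/def2-SVP for both levels.

The reaction energies at B3LYP-D3(BJ)/def2-SVP are -71.1 kcal/mol (the oxazol-2-yl member) and -69.9 kcal/mol (the methoxymethyl member): a difference of 1.2 kcal/mol, and the oxazol-2-yl member lies lower.

For the reaction energy at B3LYP-D3(BJ)/def2-TZVP the calculation returns -61.8 kcal/mol for the oxazol-2-yl member and -59.7 kcal/mol for the methoxymethyl member; the oxazol-2-yl member's reaction energy is the lower of the two, by 2.1 kcal/mol.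

The difference, the methoxymethyl member's reaction energy less the oxazol-2-yl member's, is what a formal exchange would cost or give: the methoxymethyl member's reaction forwards together with the oxazol-2-yl member's backwards.

The shifts from B3LYP-D3(BJ)/def2-SVP to B3LYP-D3(BJ)/def2-TZVP are +9.3 kcal/mol (the oxazol-2-yl member) and +10.2 kcal/mol (the methoxymethyl member); the difference was +1.2 kcal/mol and becomes +2.1 kcal/mol: a change of 0.9 kcal/mol.

From 504 reactions of this class 697 pairs were formed and counted: one reaction energy shifts by 8.3 kcal/mol and a pair's difference by 0.5 kcal/mol (median sizes); in eight pairs out of ten the difference changes by 0.9 kcal/mol at most; ranking is possible at B3LYP-D3(BJ)/def2-SVP for 438 pairs: at B3LYP-D3(BJ)/def2-TZVP the ranking comes out the same in 390, opposite in none, too close to call in 48; this pair was itself counted for the class.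

If a further pair from the class is to be judged, estimate the difference at B3LYP-D3(BJ)/def2-TZVP by the one at B3LYP-D3(BJ)/def2-SVP; eight times out of ten the two lie within 0.9 kcal/mol; in 390 of the 438 ranked pairs the lower member stays the same; for a single reaction energy the median shift is 8.3 kcal/mol: at least twice a difference's 0.5 kcal/mol; the accuracy of either level is not what these counts test.

This pair's own difference changes by 0.9 kcal/mol between the two settings, within the rule's 0.9 kcal/mol; the ranking is the same both times: the oxazol-2-yl member lies lower at B3LYP-D3(BJ)/def2-SVP and at B3LYP-D3(BJ)/def2-TZVP.

How often such an estimate holds was counted on some computed cases of the class; for further cases it may hold less often.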